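Which groups sit on or next to the reacting atoms of `C[C:1]1=[C:6](c2cccc([N+](=O)[O-])c2)[CH2:9][O:5][S@@:2](=O)[CH2:8]1>>C[C:1]([C:6](c1cccc([N+](=O)[O-])c1)=[CH2:9])=[CH2:8].O=[S:2]=[O:5]`? C1 carries a methyl group and C6 carries a phenyl ring with a nitro group in the meta position. These two carbons are joined by the double bond of the ring. C8 and C9 are methylene carbons, each with two hydrogens: C8 stands on C1, and C9 stands on C6. S2 carries an unlabelled oxygen, drawn doubly bonded to it and standing outside the ring. O5 links S2 to C9 and carries nothing else. The nitro group sits on the phenyl ring and on none of the reacting atoms.

What are the molecules at the two ends? The reactant `C[C:1]1=[C:6](c2cccc([N+](=O)[O-])c2)[CH2:9][O:5][S@@:2](=O)[CH2:8]1` is a ring of six members as drawn, and going round it one meets C1, C6, C9, O5, S2 and C8. On the other side stand the diene `C=C(C)C(=C)c1cccc([N+](=O)[O-])c1` and sulfur dioxide, `O=S=O`. The step drawn here, read from left to right, is a retro-hetero-Diels-Alder loss of sulfur dioxide from a sultine to a diene.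

Which bonds break? Two bonds break, C8-S2 and C9-O5. Each of them joins a methylene carbon to an atom of the sulfur and oxygen part of the ring. Once both are gone, S2 and O5 are separate from the carbon skeleton, and they leave with the unlabelled oxygen as one small molecule.

What becomes of the bonds that remain? C8-C1 rises to a double bond, and C6-C9 rises to a double bond. C1-C6 drops to a single bond. O5-S2 rises to a double bond, and S2 then carries two doubly bonded oxygens.

Where do the groups end up? The four carbons C8, C1, C6 and C9 now form an open chain, with C8 and C9 as its methylene ends. The methyl group stays on C1 and the nitro-substituted phenyl ring stays on C6, so both groups stand on the two inner carbons of the diene.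

What shape do the reacting atoms take on the way? At the saddle point the reacting atoms form a ring of six atoms, and the shape is exo.

At B3LYP-D3(BJ)/def2-SVP in the gas phase: electronic energies, counted from the minimum at the reactant end of the path; a bond's progress is the share made of its change in Wiberg bond order between the path's two ends. 19.2 kcal/mol up to the saddle point, +6.6 kcal/mol from end to end of the path. At the saddle point C8-S2 measures 2.32 Å (bond order 0.40) and C9-O5 measures 1.95 Å (bond order 0.41). There the two breaking bonds have come 55% of their way on the mean; in its class, 85 steps computed alike, the median is 55% and eight of ten lie between 52% and 57%: this step lies inside that span. Up to a reaction energy of +7.3 kcal/mol, their median, these steps make up the less uphill half, with saddle points at a median of 54%; the other half at 57%: in this class the bonds have come less far at the saddle points of the less uphill steps; this step is of the less uphill half. Over 154 classes computed alike the classes' saddle points lie at a median of 26% in the most downhill third of the classes, by their median reaction energies (-108.0 kcal/mol to -35.0 kcal/mol), of 39% in the middle third and of 51% in the third at the uphill end (-10.0 kcal/mol to +38.3 kcal/mol); this step's class, at +7.3 kcal/mol, stands in the last third; for related steps textbooks know this direction, the more downhill the earlier the saddle point, as the Hammond postulate. Within 3 points of the median of this step's class: there lie eight of ten or more of its steps, and so much a next step of the class has to allow for; less far the less uphill that next step is.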